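Which ring of atoms carries the bond changes in `Cl[c:3]1o[cH:6][cH:5][cH:2]1.Fc1cc(F)cc([CH:9]=[O:1])c1>>Fc1cc(F)cc([C@@H:9]2[C@H:6]3O[C@:3](Cl)([CH:2]=[CH:5]3)[O:1]2)c1`? Start with the drawing. C3 bears the chlorine, C6 is the other carbon beside the ring oxygen, and the aldehyde carbon C9 carries the ring with two fluorines and the oxygen O1. Two bonds form: C6-C9 and C3-O1. C5-C2 rises to a double bond. C6-C5 drops to a single bond, C2-C3 drops to a single bond, and C9-O1 drops to a single bond as well. The old ring oxygen now bridges C3 and C6, and C3 keeps its chlorine. At the saddle point the reacting atoms C3, C2, C5, C6, C9 and O1 form a ring of six atoms, and the shape is endo.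

As drawn, from left to right, this step is a hetero-Diels-Alder reaction of a diene with a heterodienophile.

A sceptic asks next where that saddle point comes from. It and the minima on both sides were optimised at B3LYP-D3(BJ)/def2-SVP, and every other level here is a single point on those geometries. What, then, has to be known? How high is the barrier at each level, what is the reaction energy at each level, and how far does each single point stand from the geometry's own level?

Unless something else is named, an energy here is an electronic energy at B3LYP-D3(BJ)/def2-SVP in the gas phase and a barrier is counted from the separated molecules. The step has to clear a 22.2 kcal/mol barrier at B3LYP-D3(BJ)/def2-SVP in the gas phase, in electronic energy, above the separated molecules. What does a single point bring to the question? The first one returns a 21.2 kcal/mol barrier at M06-2X/6-31G(d)//B3LYP-D3(BJ)/def2-SVP in the gas phase, in electronic energy, above the separated molecules. One number more is needed before anything can be weighed, and the second single point supplies a 20.2 kcal/mol barrier at PBE0-D3(BJ)/def2-TZVP//B3LYP-D3(BJ)/def2-SVP in the gas phase, in electronic energy, above the separated molecules.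

Now the reaction energies. Where do the products stand against the two starting molecules? The step carries a 6.6 kcal/mol reaction energy at B3LYP-D3(BJ)/def2-SVP in the gas phase, in electronic energy, between the separate, relaxed molecules of the two sides. The first single point returns a -1.3 kcal/mol reaction energy at M06-2X/6-31G(d)//B3LYP-D3(BJ)/def2-SVP in the gas phase, in electronic energy, between the separate, relaxed molecules of the two sides. The second single point returns a 1.3 kcal/mol reaction energy at PBE0-D3(BJ)/def2-TZVP//B3LYP-D3(BJ)/def2-SVP in the gas phase, in electronic energy, between the separate, relaxed molecules of the two sides.

How far, then, does each barrier stand from the one at the geometry's own level? Take the single points in the order used above. Set against B3LYP-D3(BJ)/def2-SVP, M06-2X/6-31G(d)//B3LYP-D3(BJ)/def2-SVP moves the barrier, counted from the separated molecules, by 1.0 kcal/mol: the two values count as about the same; both barriers are in electronic energy in the gas phase. For the second single point, set against B3LYP-D3(BJ)/def2-SVP, PBE0-D3(BJ)/def2-TZVP//B3LYP-D3(BJ)/def2-SVP lowers the barrier, counted from the separated molecules, by 2.0 kcal/mol; both barriers are in electronic energy in the gas phase.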